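The bonds that have to be made and broken are read off the drawn reaction `C[C@@:4]1(c2ccoc2)[CH:8]=[CH:9][C:3]1=O>>C/[C:4](c1ccoc1)=[CH:8]\[CH:9]=[C:3]=O`. On the left, C3, C4, C8 and C9 make up a four-membered ring. C3 carries the carbonyl oxygen, C4 carries a methyl group and a furan ring joined through one of its carbons, and C8 and C9 each carry one hydrogen and share the ring's double bond. C3-C4 breaks, and the four-membered ring opens. No new bond appears between atoms that are apart on the left; the remaining changes are shifts of double bonds. C9-C8 drops to a single bond. C8-C4 rises to a double bond, and C3-C9 rises to a double bond. The right side is an open chain running from the oxygen through C3, C9 and C8 to C4, and the methyl group and the furan ring stay on C4 as drawn.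

As drawn, from left to right, this step is an electrocyclic ring opening of a cyclobutenone to a vinylketene.

How high is the saddle point of this opening above `C[C@@]1(c2ccoc2)C=CC1=O`? How far does that height depend on the method applied to one fixed set of structures? And where does the path end, relative to its start?

Any figure for the height needs its terms stated: the level here is ωB97M-V/def2-TZVP//B3LYP-D3(BJ)/def2-SVP in the gas phase and the kind of energy electronic energy, save where another is named; a barrier is measured from the reactant at its lowest located minimum. For the ring opening, the calculation finds a barrier of 27.6 kcal/mol at ωB97M-V/def2-TZVP//B3LYP-D3(BJ)/def2-SVP in the gas phase, in electronic energy, above the reactant at its lowest located minimum. That is one number among several for this same saddle point. One set of structures, the saddle point and the minima on both sides as optimised at B3LYP-D3(BJ)/def2-SVP, gives a barrier in electronic energy above the reactant at its lowest located minimum in the gas phase of 22.6 kcal/mol at B3LYP-D3(BJ)/def2-SVP, 22.6 kcal/mol at B3LYP/6-31G(d), 24.3 kcal/mol at PBE0-D3(BJ)/def2-TZVP, 28.3 kcal/mol at ωB97X-D/6-311+G(d,p) and 27.6 kcal/mol at ωB97M-V/def2-TZVP. Three of these figures can also be read as shifts against the method that produced the geometries. Here, in electronic energy in the gas phase, the change from B3LYP-D3(BJ)/def2-SVP to B3LYP/6-31G(d)//B3LYP-D3(BJ)/def2-SVP moves the barrier, counted from the reactant at its lowest located minimum, by 0.0 kcal/mol, which counts as about the same. Next, in electronic energy in the gas phase, the change from B3LYP-D3(BJ)/def2-SVP to PBE0-D3(BJ)/def2-TZVP//B3LYP-D3(BJ)/def2-SVP raises the barrier, counted from the reactant at its lowest located minimum, by 1.7 kcal/mol. Then, in electronic energy in the gas phase, the change from B3LYP-D3(BJ)/def2-SVP to ωB97X-D/6-311+G(d,p)//B3LYP-D3(BJ)/def2-SVP raises the barrier, counted from the reactant at its lowest located minimum, by 5.7 kcal/mol.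

The path leads to the open chain `C/C(=C\C=C=O)c1ccoc1`. The step has a reaction energy of -8.9 kcal/mol at B3LYP-D3(BJ)/def2-SVP in the gas phase, in electronic energy, between the minima at the two ends of the path. The step has a reaction energy of -4.2 kcal/mol at ωB97M-V/def2-TZVP//B3LYP-D3(BJ)/def2-SVP in the gas phase, in electronic energy, between the minima at the two ends of the path.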